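`Fc1ccccc1-c1cc[n:9]cc1.C[C:7](=[O:5])[O:1][OH:4]`

At the reacting nitrogen N9 of `Fc1ccccc1-c1cc[n:9]cc1`, the drawing shows a pyridine ring nitrogen with no substituent of its own: it has a ring carbon on each side, each of those carbons bears a hydrogen, and N9 carries no formal charge. The ring carbon opposite N9 bears a fluorophenyl group, whose fluorine stands ortho to the bond between the two rings. In the peracid `C[C:7](=[O:5])[O:1][OH:4]`, the carbonyl carbon C7 bears a methyl group, a double bond to O5 and a single bond to O1. O1 is joined to O4 by the peroxide bond, and O4 bears the hydrogen H4. The reaction as drawn, with its labels, is `Fc1ccccc1-c1cc[n:9]cc1.C[C:7](=[O:5])[O:1][OH:4]>>Fc1ccccc1-c1cc[n+:9]([O-:4])cc1.C[C:7]([OH:5])=[O:1]`. As drawn, from left to right, this step is an oxidation of a pyridine at nitrogen to its N-oxide by a peracid. Two bonds form and two break. N9-O4 forms, joining the peroxide oxygen O4 to the ring nitrogen. O4-O1 breaks, which cuts the peroxide link. O4-H4 breaks, which takes the hydrogen off O4. H4-O5 forms, which places that hydrogen on the carbonyl oxygen of the peracid. C7-O5 drops to a single bond, and O1-C7 rises to a double bond. The new bond at N9 gives the N-oxide `[O-:4][n+:9]1ccc(-c2ccccc2F)cc1`, in which N9 bears a formal positive charge and O4, bonded to N9 alone, a formal negative charge. Beside it stands the carboxylic acid `C[C:7](=[O:1])[OH:5]`, in which O1 is the carbonyl oxygen on C7 and O5 is a hydroxyl oxygen bearing the former H4. Both barriers start from the separated molecules; B3LYP-D3(BJ)/def2-SVP is the level of geometries, harmonic frequencies and energies alike; the gases are ideal, 1 atm each, 298.15 K; in this class two molecules meet at the saddle point. Three terms lead from the electronic barrier to the free energy of activation: zero-point energy, thermal enthalpy, and minus the temperature times the entropy, each as a change. This step's barrier is 12.1 kcal/mol in electronic energy and 22.3 kcal/mol in free energy: a correction of +10.2 kcal/mol. At the saddle point the two partners travel and tumble as one body; the free motion that is lost shows in the entropy term, +10.3 kcal/mol by itself. 58 steps of the class are counted: their median correction is +10.2 kcal/mol, and four of five run from +9.7 kcal/mol to +12.4 kcal/mol; this step's correction lies inside that range. Expect a further step's barrier in free energy to be its electronic barrier plus 10.2 kcal/mol, with a margin of 2.2 kcal/mol, as in at least four of five counted steps of the class. Checked on this step itself: 22.3 kcal/mol from the rule, 22.3 kcal/mol from the calculation, a distance of 0.0 kcal/mol, inside the margin.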